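`CC[N+:8](=[CH2:3])[O-:9].N#CC[CH:5]=[CH2:4]`

I start with the ring in which the bonds change. At the saddle point the reacting atoms form a ring of five atoms: C3, C4, C5, O9 and N8. The approach is exo.

Let me lay out the two molecules. One is `CC[N+:8](=[CH2:3])[O-:9]`. It has a methylene carbon, C3, drawn with a double bond to N8. N8 bears an ethyl group and a positive formal charge. O9 bears the negative one. The other molecule is `N#CC[CH:5]=[CH2:4]`. It has a terminal alkene, C4 and C5, and C5 holds a methylene that ends in the cyano group.

Now the product, `CC[N:8]1[CH2:3][CH2:4][C@H:5](CC#N)[O:9]1`. I trace what has to happen. C3-C4 forms. O9-C5 forms. That makes two new bonds. C3-N8 drops to a single bond. C4-C5 drops to a single bond. The formal charges on N8 and O9 are gone. The oxygen end has gone to the substituted alkene carbon, and the methylene ends have met each other. C5 is now a stereocentre.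

I commit to that reading of the step. Next I need energies, and a convention for them. Here the level is B3LYP-D3(BJ)/def2-SVP in the gas phase and the energies are given in electronic energy, unless something else is named; a barrier is counted from the separated molecules. The saddle point and the minima on both sides were optimised at that level. Every other level is a single point on those structures.

What is open? How high is the barrier at the geometry's own level? What does each of the other levels do to it? I take the shifts in turn, one name after another.

I begin with the same name stripped of its correction term: set against B3LYP-D3(BJ)/def2-SVP, B3LYP/def2-SVP//B3LYP-D3(BJ)/def2-SVP raises the barrier, counted from the separated molecules, by 7.5 kcal/mol, both in electronic energy in the gas phase.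

Then the next family, in the same basis set: set against B3LYP-D3(BJ)/def2-SVP, PBE0-D3(BJ)/def2-SVP//B3LYP-D3(BJ)/def2-SVP lowers the barrier, counted from the separated molecules, by 1.4 kcal/mol, both in electronic energy in the gas phase.

I keep that family and change the basis set: set against B3LYP-D3(BJ)/def2-SVP, PBE0-D3(BJ)/def2-TZVP//B3LYP-D3(BJ)/def2-SVP raises the barrier, counted from the separated molecules, by 2.4 kcal/mol, both in electronic energy in the gas phase.

Now the third family, again in the starting basis set: set against B3LYP-D3(BJ)/def2-SVP, ωB97X-D/def2-SVP//B3LYP-D3(BJ)/def2-SVP raises the barrier, counted from the separated molecules, by 2.3 kcal/mol, both in electronic energy in the gas phase.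

And its other basis set: set against B3LYP-D3(BJ)/def2-SVP, ωB97X-D/6-311+G(d,p)//B3LYP-D3(BJ)/def2-SVP raises the barrier, counted from the separated molecules, by 4.9 kcal/mol, both in electronic energy in the gas phase.

Those are five shifts for this one saddle point. What are the barriers themselves? To set them side by side: on the geometries optimised at B3LYP-D3(BJ)/def2-SVP, the saddle point's and those of the minima on both sides, the barrier in electronic energy above the separated molecules in the gas phase comes to 4.0 kcal/mol at B3LYP-D3(BJ)/def2-SVP, 11.5 kcal/mol at B3LYP/def2-SVP, 2.5 kcal/mol at PBE0-D3(BJ)/def2-SVP, 6.4 kcal/mol at PBE0-D3(BJ)/def2-TZVP, 8.9 kcal/mol at ωB97X-D/6-311+G(d,p) and 6.3 kcal/mol at ωB97X-D/def2-SVP.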